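What happens, bond by bond, along the path of `CCC(=O)C[N:4](C)C.C[CH2:2][Br:1]>>CCC(=O)C[N+:4](C)(C)[CH2:2]C.[Br-:1]`, and how high is its barrier?

In `CCC(=O)C[N:4](C)C`, N4 carries two methyl groups and a methylene, and that methylene is joined to a ketone carbonyl. In `C[CH2:2][Br:1]`, C2 carries a methyl group, two hydrogens and Br1. Two bonds are at stake: N4-C2 forms and C2-Br1 breaks. N4 ends with a formal positive charge, and Br1 leaves as bromide, an anion.

As drawn, from left to right, this step is a Menshutkin reaction (an amine with an alkyl halide).

From the structures one would expect N4 to push its lone pair into C2 while the carbon-bromine bond stretches. The forecaster reasoned that both changes would pass through a single transition state, in one stage. The forecaster expected that transition state to be central. The forecaster reasoned that the carbon-bromine bond would change slightly earlier than the nitrogen-carbon bond, since the leaving bond would loosen once the nitrogen began to push. The ketone should withdraw electron density from N4 and make it a poorer nucleophile than a plain trialkylamine. The methyl group on C2 should slow the attack slightly. The forecaster concluded that both effects would raise the barrier.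

Now to the calculation. Unless something else is named, an energy here is an electronic energy at B3LYP-D3(BJ)/ma-def2-SVP (with p functions on hydrogen) in a conductor-like polarizable continuum model of acetonitrile, and a barrier is counted from the complex of the two partners; the geometries were optimised in that medium too. By bond order is meant the Wiberg bond order in the IAO basis, by charge the IAO charge.

For N4, C2 and Br1 on the climb, 25% into the stretch of the path in which the bonds change, the electronic energy at B3LYP-D3(BJ)/ma-def2-SVP (with p functions on hydrogen) in a conductor-like polarizable continuum model of acetonitrile stands at 7.8 kcal/mol above the complex of the two partners; N4-C2 is 2.48 Å long (bond order 0.15), C2-Br1 is 2.32 Å long (0.68).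

Where does the transition state lie? The transition state lies at 40% of the stretch of the path in which the bonds change. The blind forecast that the transition state would be central does not hold: judged by how far the bond changes have come at the transition state, 38% on average (under 40% early, over 60% late), the transition state is early; the per cent of the stretch says where it lies on the way, which is another measure.

How high does that transition state stand? The calculation gives a 14.3 kcal/mol barrier in electronic energy above the complex of the two partners at ωB97M-V/def2-TZVP//B3LYP-D3(BJ)/ma-def2-SVP (with p functions on hydrogen) in a conductor-like polarizable continuum model of acetonitrile. Beside it stands a 9.4 kcal/mol barrier in electronic energy above the complex of the two partners at B3LYP-D3(BJ)/ma-def2-SVP (with p functions on hydrogen) in a conductor-like polarizable continuum model of acetonitrile. The blind forecast of 22.0 kcal/mol for the barrier in electronic energy above the complex of the two partners at B3LYP-D3(BJ)/ma-def2-SVP (with p functions on hydrogen) in a conductor-like polarizable continuum model of acetonitrile lies 12.6 kcal/mol over the calculated value.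

Back at N4-C2 and C2-Br1, 50% into the stretch of the path in which the bonds change, the electronic energy at B3LYP-D3(BJ)/ma-def2-SVP (with p functions on hydrogen) in a conductor-like polarizable continuum model of acetonitrile stands at 8.7 kcal/mol above the complex of the two partners; N4-C2 is 2.21 Å long (bond order 0.38), C2-Br1 is 2.56 Å long (0.38). At 50% of that stretch the path is not yet at its end: the energy there lies 35.5 kcal/mol above the minimum at the product end of the path. The path as a whole has a -26.8 kcal/mol reaction energy in electronic energy between the minima at the two ends of the path at B3LYP-D3(BJ)/ma-def2-SVP (with p functions on hydrogen) in a conductor-like polarizable continuum model of acetonitrile.

In how many stages do the bonds change? The blind forecast that the path would run in one stage holds: along the path the bonds change in one stage. As to the sequence of the two bond changes, the forecast that C2-Br1 would change before N4-C2 along the path has the numbers leaning in its favour: the bond orders put C2-Br1 ahead, though the lead is not wide enough on every measure for a firm call.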